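I read this one like any scheme on a group meeting slide, starting with what hangs on the reacting atoms. The azide is `Fc1ccc([N:5]=[N+:1]=[N-:8])cc1`. Its chain of three nitrogens runs N5, N1, N8. N5 is the nitrogen attached to the benzene ring, and that ring carries a fluorine para to the azide. N1 is the middle nitrogen, with the formal plus charge, and N8 is the outer nitrogen, with the formal minus charge and nothing else on it. The alkyne is `COC[C:4]#[CH:6]`. C4 is the inner alkyne carbon and carries the methoxymethyl group, a methylene joined to the oxygen of a methyl ether. C6 is the outer alkyne carbon and carries one hydrogen.

Drawn in full, the step is `Fc1ccc([N:5]=[N+:1]=[N-:8])cc1.COC[C:4]#[CH:6]>>COC[c:4]1[n:5](-c2ccc(F)cc2)[n:1][n:8][cH:6]1`. As drawn, from left to right, this step is a 1,3-dipolar cycloaddition of an azide to an alkyne. Two bonds form, N5-C4 and N8-C6. The drawn product has a five-membered ring made of three nitrogens and two carbons. In that ring the aryl group stands on N5 and the methoxymethyl group on C4, so those two groups end up on neighbouring ring atoms. C6 keeps its hydrogen, and N1 sits between N5 and N8 with no group on it.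

For all that comes next, unless the sentence names something else, read every energy as electronic energy at B3LYP-D3(BJ)/def2-SVP in the gas phase and every barrier as measured from the complex of the two partners. Bond orders are Wiberg bond orders in the IAO basis.

Now the pairs N5 with C4 and N8 with C6 along the path: 25% of the way along the stretch of the path in which the bonds change, the electronic energy at B3LYP-D3(BJ)/def2-SVP in the gas phase lies 17.3 kcal/mol above the complex of the two partners; N5-C4 measures 2.30 Å (bond order 0.20), N8-C6 measures 2.17 Å (0.27).

Where does the transition state lie? 30% of the stretch of the path in which the bonds change lies before the transition state. Judged by how far the bond changes have come at the transition state, 22% on average (under 40% early, over 60% late), the transition state is early; the per cent of the stretch says where it lies on the way, which is another measure.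

How high is that transition state? The calculation gives a 17.7 kcal/mol barrier in electronic energy above the complex of the two partners at B3LYP-D3(BJ)/def2-SVP in the gas phase, alongside a 23.0 kcal/mol barrier in electronic energy above the complex of the two partners at ωB97M-V/def2-TZVP//B3LYP-D3(BJ)/def2-SVP in the gas phase. The path has a single stage.

Then back to N5-C4 and N8-C6: 97% of the way along the stretch of the path in which the bonds change, the electronic energy at B3LYP-D3(BJ)/def2-SVP in the gas phase lies 52.5 kcal/mol below the complex of the two partners; N5-C4 measures 1.50 Å (bond order 1.12), N8-C6 measures 1.38 Å (1.29). At 97% of that stretch the path is not yet at its end: the energy there lies 14.6 kcal/mol above the minimum at the product end of the path. In the calculation the whole step has a -67.1 kcal/mol reaction energy in electronic energy between the minima at the two ends of the path at B3LYP-D3(BJ)/def2-SVP in the gas phase.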